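Which groups sit at the reacting atoms? The step as drawn is `CC[C:3]#[N+:6][CH2-:1].C1COC([C:8]#[N:2])O1>>CC[C:3]1=[N:6][CH2:1][N:2]=[C:8]1C1OCCO1`. The step drawn here, read from left to right, is a 1,3-dipolar cycloaddition of a nitrile ylide to a nitrile.

What does the ylide bring? In `CC[C:3]#[N+:6][CH2-:1]`, C3 carries the ethyl group and the triple bond of the chain. N6, in the middle, has the formal positive charge, and C1 is a methylene end with the formal negative charge.

What does the nitrile bring? In `C1COC([C:8]#[N:2])O1`, C8 is the cyano carbon and N2 the cyano nitrogen, which has no other neighbour. C8 is joined to a ring carbon that bears one hydrogen and stands between the two oxygens of a saturated five-membered ring.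

What is the product? It is `CC[C:3]1=[N:6][CH2:1][N:2]=[C:8]1C1OCCO1`, a molecule with no formal charges and a new five-membered ring made of C3, N6, C1, N2 and C8. In that ring, C1 is a methylene between two nitrogens, and each of those nitrogens has a double bond to a ring carbon.

Which bonds are new, and which are gone? Two bonds form: C3-C8 is a new bond between the two carbons, and C1-N2 closes the ring. None is gone. C8-N2, triple in the nitrile, is drawn double in the product, and the triple bond of the ylide is drawn double as well.

A reaction energy is the difference between the separate, relaxed molecules of the two sides; the comparison is of electronic energies in the gas phase; the geometries come from B3LYP-D3(BJ)/def2-SVP and stay the same at both levels. From M06-2X/def2-TZVP to ωB97M-V/def2-TZVP this step's reaction energy goes from -66.8 kcal/mol to -70.8 kcal/mol: the reaction energy shifts by -4.0 kcal/mol. Over 39 counted steps of this class, the shift has its median at -3.8 kcal/mol; -4.1 kcal/mol to -3.3 kcal/mol holds eight of ten; this step, one of those counted, lies inside that span. As to a further step of the class, the class's rule gives its reaction energy at ωB97M-V/def2-TZVP as the one at M06-2X/def2-TZVP less 3.8 kcal/mol, give or take 0.5 kcal/mol, that span's farthest reach from its median; that margin is on the change of level alone. For this step the rule yields -66.8 kcal/mol less 3.8 kcal/mol, that is -70.6 kcal/mol, where ωB97M-V/def2-TZVP gives -70.8 kcal/mol, a gap of 0.2 kcal/mol, inside the margin.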